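Look at the board with me: `[C-:6]#[O+:9].C=[CH:4][C:8](=O)OC>>C=[CH:4][C:6](=[O:9])[C:8](=O)OC`, where partner A is `[C-:6]#[O+:9]`, which bears C6 and O9, and partner B is `C=[CH:4][C:8](=O)OC`, which bears C4 and C8.

The forecaster reasoned at the very start that partner A would have to act as a reluctant carbene with no metal to help it. Its lone pair on C6 would attack, and its empty orbital would accept the group that migrates. Now read the drawing as you would in class. On the left C4 and C8 are joined by a single bond, and on the right C6 stands between them, so the step is an insertion of C6 into that bond. C8-C4 breaks, while C8-C6 and C6-C4 form.

What should that cost? The forecaster argued that the triple bond of partner A would make the carbene role expensive. It also reasoned that a tight three-centre arrangement would be costly, with one carbon-carbon bond breaking while two others formed.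

And the shape of the saddle point? The forecaster thought that the ester carbonyl carbon C8 would be electrophilic and well suited to receive the lone pair of C6. It concluded that C8-C6 should be fairly short already at the saddle point. The vinyl carbon C4 should migrate fairly well, and the forecaster expected C8-C4 to be stretched but only partly broken by then. Where on the path should the saddle point sit? The forecaster reasoned that the conjugation between the vinyl group and the ester would be lost in the product. It inferred that the reaction would get no help from that quarter, and that the transition state would be central.

Let us turn to what the calculation gives. Barriers are counted from the complex of the two partners; unless something else is named they are given in electronic energy, in the gas phase, at ωB97M-V/def2-TZVP//B3LYP-D3(BJ)/def2-SVP. Which pair of frontier orbitals lies closer in energy? The gap from the HOMO of partner B to the LUMO of partner A at B3LYP-D3(BJ)/def2-SVP, 6.8 eV, is smaller than the gap from the HOMO of partner A to the LUMO of partner B at B3LYP-D3(BJ)/def2-SVP, 8.9 eV. How does the price divide between the two partners, counted from the separated molecules? The 1.0 kcal/mol of electronic energy to distort partner A, the 51.5 kcal/mol of electronic energy to distort partner B and the electronic interaction energy of 17.7 kcal/mol between them add up to the barrier of 70.2 kcal/mol in electronic energy above the separated molecules at B3LYP-D3(BJ)/def2-SVP in the gas phase. From the complex of the two partners, the climb comes out as a barrier in electronic energy above the complex of the two partners at ωB97M-V/def2-TZVP//B3LYP-D3(BJ)/def2-SVP in the gas phase that comes to 78.0 kcal/mol. The blind forecast of 60.0 kcal/mol for the barrier in electronic energy above the complex of the two partners at ωB97M-V/def2-TZVP//B3LYP-D3(BJ)/def2-SVP in the gas phase was 18.0 kcal/mol too low. Next comes a reaction energy of 4.5 kcal/mol in electronic energy between the minima at the two ends of the path at ωB97M-V/def2-TZVP//B3LYP-D3(BJ)/def2-SVP in the gas phase. And how many stages are there? The path runs in one stage.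

The saddle point itself carries a single imaginary frequency of 680i cm-1. What moves in that motion? Of the stretching of the three forming and breaking bonds in the imaginary mode, C8-C4 makes up 54%, and of the stretching of the three forming and breaking bonds in the imaginary mode, C6-C4 makes up 40%. At the transition state C4, C6 and C8 form a ring of three atoms.

Take the new bond at C8 and compare C8-C6 measuring 1.55 Å at the product end of the path with C8-C6 measuring 1.46 Å at the transition state. The forecast of 1.72 Å for C8-C6 was 0.26 Å too long. Go now to the bond that breaks, with C8-C4 measuring 1.49 Å at the reactant end of the path and C8-C4 measuring 1.88 Å at the transition state. The forecast of 2.00 Å for C8-C4 was 0.12 Å too long, which counts as a hit. The remaining new bond shows C6-C4 measuring 1.98 Å and C6-C4 measuring 1.48 Å at the product end of the path.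

Bond orders and charges come next. The charges are IAO charges and the bond orders are of Wiberg's kind, in the IAO basis, at B3LYP-D3(BJ)/def2-SVP. The saddle point has a bond order of 0.97 for C8-C6 at the transition state, with a bond order of 0.39 for C6-C4 and a bond order of 0.44 for C8-C4. Where has the charge gone by then? Partner A has given up 0.20 e of charge at the transition state, and partner B has taken up 0.20 e of charge at the transition state. On C6 itself you can read a charge of 0.17 e on C6 at the reactant end of the path beside a charge of 0.41 e on C6 at the transition state.

What, then, is the look of the transition state? C8-C6 stands at 109% of its change in bond order. C8-C4 stands at 57% of its change in bond order, and C6-C4 stands at 36% of its change in bond order. On average the three forming and breaking bonds stand at 67% of their change in bond order. The blind forecast that the transition state would be central does not hold: this is a late transition state.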